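On the board we write `[H]/N=[C:11](/N)[NH:5][N:8]=[C:2](C)C>>[H]/N=[C:11](/N)[N+:8](=[C:2](C)C)[NH-:5]` and call it the first reaction, and under it `CC[N:10]1C[CH2:1]1>>CC[NH+:10]1C[CH-:1]1`, the second reaction. Do the two barriers keep their order and their distance from one another on the way from electronic energy to free energy?

We start with the first reaction and read its left side, `[H]/N=[C:11](/N)[NH:5][N:8]=[C:2](C)C`. At one end sits C11, a carbon with three nitrogen neighbours: an imine nitrogen that holds a hydrogen and is doubly bonded to it, an amino group, and N5. N5 carries one hydrogen and is joined to N8. N8 in turn is doubly bonded to C2, and C2 bears two methyl groups. It is an open chain, with no ring anywhere. What changes? The bond N5-C11 breaks and the bond C11-N8 forms. The whole carbon unit, with its imine nitrogen and its amino group, leaves N5 and lands on the neighbouring nitrogen N8, while N5 and N8 stay joined to one another. On the right side, `[H]/N=[C:11](/N)[N+:8](=[C:2](C)C)[NH-:5]`, N8 has three partners, C11, C2 and N5, is still drawn with its double bond to C2, and carries a formal positive charge. N5 is now a chain end: it keeps its one hydrogen, has N8 for its sole heavy neighbour, and carries a formal negative charge. All hydrogens stay on the atoms that held them at the start.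

Now the second reaction, whose left side is `CC[N:10]1C[CH2:1]1`. The molecule is a saturated three-membered ring of one nitrogen and two carbons, with an ethyl group on the nitrogen. The ring nitrogen is N10, and C1 is one of the two ring methylene carbons; H1 is one of the hydrogens on C1. The bond C1-H1 breaks and the bond N10-H1 forms. H1 steps from the ring carbon to the ring nitrogen next to it. On the right side, `CC[NH+:10]1C[CH-:1]1`, N10 has four partners, the ethyl group, both ring carbons and the former H1, and a formal positive charge; C1 keeps one hydrogen and its two ring bonds and carries a formal negative charge. The ring is drawn intact on both sides.

Side by side, what do the drawings share? In each, one bond forms and one breaks, and the group that moves goes from an atom to that atom's direct neighbour. Each product is neutral overall and shows a positive and a negative formal charge on adjacent atoms, where the starting molecule shows none. In each the positive centre is a nitrogen. And where do they part? The first reaction moves a carbon with its substituents along a nitrogen-nitrogen bond in an open chain with two double bonds; the second reaction moves a single hydrogen across a carbon-nitrogen bond of a ring with single bonds throughout. The negative charge ends on nitrogen in the first reaction and on carbon in the second reaction. The molecules differ in their size and in their count of nitrogen atoms too. For the comparison we note that one or more of the bonds that form or break in the second reaction end at a hydrogen atom, in the first reaction none does; both start from one molecule and end as one.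

Before any energy goes on the board we fix the conventions. All barriers here stand at ωB97M-V/def2-TZVP on geometries from B3LYP-D3(BJ)/def2-SVP in the gas phase; each barrier is counted from the minimum at the reactant end of the path. Temperature 298.15 K; zero-point and thermal terms from the frequencies at B3LYP-D3(BJ)/def2-SVP. From electronic energy to free energy, the first reaction's barrier in kcal/mol reads 67.5, 65.1 (zero-point energy added), 65.1 (enthalpy), 65.3 (free energy, harmonic, 1 atm), 65.1 (free energy, low modes after Grimme, 1 M). From electronic energy to free energy, the second reaction's barrier in kcal/mol reads 67.5, 64.3 (zero-point energy added), 64.3 (enthalpy), 64.1 (free energy, harmonic, 1 atm), 64.2 (free energy, low modes after Grimme, 1 M).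

We take the steps in turn, beginning with the zero-point term: zero-point energy shifts the second reaction's barrier by -3.2 kcal/mol and the first reaction's by -2.4 kcal/mol; 0.8 kcal/mol lies between the two steps, and the lower one is the second reaction's. From enthalpy to free energy (harmonic, 1 atm) the first reaction's barrier shifts by +0.2 kcal/mol and the second's by -0.2 kcal/mol: the two steps are about the same. How do these zero-point steps sit among other computed reactions of their own kinds? Among the 4,051 computed reactions from one molecule with no hydrogen among the atoms whose bonds form or break the zero-point step has a median of -1.8 kcal/mol and its first and last tenth at -3.3 kcal/mol and -0.8 kcal/mol: the first reaction's, -2.4 kcal/mol, lies between these two tenths. Among the 2,900 computed reactions from one molecule with a hydrogen among the atoms whose bonds form or break the zero-point step has a median of -3.7 kcal/mol and its first and last tenth at -5.5 kcal/mol and -2.6 kcal/mol: the second reaction's, -3.2 kcal/mol, lies between these two tenths. What of the standard state? A move of the standard state from 1 atm to 1 M changes neither free-energy barrier: one species goes in and one saddle point comes out in each reaction. Now we return to the question we opened with: counted as the first reaction's barrier less the second's, the gap is 0.0 kcal/mol in electronic energy and +0.9 kcal/mol in free energy (low modes after Grimme, 1 M): it has moved by less than 1.0 kcal/mol. The zero-point step is the lower where a hydrogen is among the atoms whose bonds form or break, as in 81 of 100 pairs of this kind.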